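`C[C:7]#[CH:8].C1CCC([S:4][OH:1])C1>>C[C:7](=[CH2:8])[S@:4](C1CCCC1)=[O:1]`

`C[C:7]#[CH:8].COC(=O)c1ccc([S:4][OH:1])cc1>>COC(=O)c1ccc([S@@:4]([C:7](C)=[CH2:8])=[O:1])cc1`

The pair shown is made of two reactions of a single class: from left to right as drawn, a syn addition of a sulfenic acid to an alkyne over five centres, giving the vinyl sulfoxide each time.

The left-hand side of each reaction holds the same alkyne, propyne, with C7 bearing the methyl group and C8 at the terminal end of the triple bond. Beside the alkyne stands a sulfenic acid, in which S4 is bonded to O1 and O1 to H1. The right-hand side of each reaction is a single molecule, the vinyl sulfoxide, in which C7 is bonded to S4 and C8 has become a methylene end bearing the former H1 as its second hydrogen. The same changes separate the two sides in the cyclopentyl member and in the 4-(methoxycarbonyl)phenyl member. C8-H1 forms and C7-S4 forms, while O1-H1 breaks. C8-C7 drops from a triple to a double bond, and S4-O1 rises from a single to a double bond.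

The one group that differs is the group on S4. In the cyclopentyl member it is a cyclopentyl ring, and in the 4-(methoxycarbonyl)phenyl member a benzene ring carrying a methyl ester. On each side of each reaction, this group is attached directly to S4, an atom whose bonds change, through a ring carbon. The ester of the 4-(methoxycarbonyl)phenyl member stands further off, at the ring position opposite the carbon bonded to S4.

For both members the reaction energy is taken between the separate, relaxed molecules of the two sides, right-hand side less left-hand side; two reaction energies within 1.0 kcal/mol of each other are too close to call; otherwise the more negative one is named as the lower; the four numbers rest on the structures optimised at B3LYP-D3(BJ)/def2-SVP, on which the harmonic frequencies are computed at the same level; the four reaction energies are computed at B3LYP-D3(BJ)/def2-SVP for the gas phase; zero-point correction means adding, for each molecule, the energy that its harmonic vibrations keep at absolute zero.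

The cyclopentyl member has a reaction energy of -27.5 kcal/mol in electronic energy, the 4-(methoxycarbonyl)phenyl member one of -23.7 kcal/mol; the cyclopentyl member's reaction energy is the lower of the two, by 3.8 kcal/mol.

The cyclopentyl member's reaction energy in the zero-point-corrected energy amounts to -24.6 kcal/mol, the 4-(methoxycarbonyl)phenyl member's to -20.9 kcal/mol: the cyclopentyl member is lower in reaction energy by 3.7 kcal/mol.

On paper, the 4-(methoxycarbonyl)phenyl member's reaction forwards and the cyclopentyl member's backwards add up to an exchange, whose energy is the 4-(methoxycarbonyl)phenyl member's reaction energy less the cyclopentyl member's.

As the kind of energy changes, the cyclopentyl member's reaction energy shifts by +2.9 kcal/mol, the 4-(methoxycarbonyl)phenyl member's by +2.8 kcal/mol; the difference reads +3.8 kcal/mol in electronic energy and +3.7 kcal/mol in the zero-point-corrected energy and so changes by 0.1 kcal/mol.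

For this class the count runs over 217 pairs, which draw on 172 reactions: 0.1 kcal/mol is the median size of a difference's change, 2.9 kcal/mol that of a reaction energy's shift; in eight pairs out of ten the change is 0.2 kcal/mol or less; ranking is possible in electronic energy for 144 pairs: in the zero-point-corrected energy the ranking comes out the same in 143, opposite in none, too close to call in 1; this pair was itself counted.

On a further pair from this class, carry the difference in electronic energy over unchanged; eight times out of ten the difference in the zero-point-corrected energy lies within 0.2 kcal/mol of that; of the 144 ranked pairs the ranking survives in 143; the 0.1 kcal/mol of a difference compares with 2.9 kcal/mol for a reaction energy on its own: at least double; the accuracy of the harmonic treatment is not what these counts test.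

Held against that rule, this pair's difference changes by 0.1 kcal/mol, within the rule's 0.2 kcal/mol; the cyclopentyl member stays the lower member, in electronic energy and in the zero-point-corrected energy.

How often such an estimate holds was counted on some computed cases of the class; for further cases it may hold less often.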